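Exam question: trace this reaction along its path, from the reactant end to the product end, and state where the transition state lies and how high the barrier is.

At the reactant end of the path stand the two partners, `CC(=O)/[CH:7]=[N+:1](/C)[O-:5]` and `CCCC[C:8]#[CH:6]`, and the whole step is drawn as `CC(=O)/[CH:7]=[N+:1](/C)[O-:5].CCCC[C:8]#[CH:6]>>CCCC[C:8]1=[CH:6][C@@H:7](C(C)=O)[N:1](C)[O:5]1`. The step drawn here, read from left to right, is a 1,3-dipolar cycloaddition of a nitrone to an alkyne.

In the nitrone, C7 carries one hydrogen and an acetyl group and is double-bonded to N1. N1 carries a methyl group and a formal positive charge, and O5, bonded to N1 alone, carries a formal negative charge. In the alkyne, a triple bond joins C6 and C8. C6 is the terminal carbon and carries one hydrogen, and C8 carries a butyl chain.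

The drawing calls for two new bonds: C7-C6 forms, and O5-C8 forms. The product holds a ring of five atoms, O5, N1, C7, C6 and C8, with the butyl chain on C8, the acetyl group on C7 and the methyl group on N1. As drawn, C7-N1 drops to a single bond, and C6-C8 goes from a triple bond to a double bond. In the calculation's transition state the reacting atoms form a ring of five atoms, and the non-reacting carbonyl group on C7 is s-trans, with its oxygen on the side of its bond to C7 away from the double bond C7-N1.

For what comes next, energies are given in electronic energy at B3LYP-D3(BJ)/def2-SVP in the gas phase and a barrier is counted from the complex of the two partners, unless something else is named. By bond order is meant the Wiberg bond order in the IAO basis, by charge the IAO charge. Along the path the bonds change in one stage.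

Where does the transition state lie? The transition state comes at 41% of the stretch of the path in which the bonds change. Look at C7-C6 and O5-C8: 41% of the way along the stretch of the path in which the bonds change, the electronic energy at B3LYP-D3(BJ)/def2-SVP in the gas phase lies 15.6 kcal/mol above the complex of the two partners; C7-C6 measures 2.16 Å (bond order 0.34), O5-C8 measures 2.12 Å (0.31).

How high is the barrier? The calculation gives a 15.6 kcal/mol barrier at B3LYP-D3(BJ)/def2-SVP in the gas phase, in electronic energy, above the complex of the two partners. Beside it stands a 17.3 kcal/mol barrier at ωB97M-V/def2-TZVP//B3LYP-D3(BJ)/def2-SVP in the gas phase, in electronic energy, above the complex of the two partners.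

How far have the two forming bonds come at the transition state? The two forming bonds have made 32% of their change in bond order at the transition state, on average: by that measure (under 40% early, over 60% late) it is early; where it lies on the way, in per cent of the stretch, is another measure.

Then look at C7-C6 and O5-C8 once again: 74% of the way along the stretch of the path in which the bonds change, the electronic energy at B3LYP-D3(BJ)/def2-SVP in the gas phase lies 4.0 kcal/mol below the complex of the two partners; C7-C6 measures 1.75 Å (bond order 0.81), O5-C8 measures 1.77 Å (0.71). At 74% of that stretch the path is not yet at its end: the energy there lies 36.2 kcal/mol above the minimum at the product end of the path. The step has a reaction energy of -40.2 kcal/mol at B3LYP-D3(BJ)/def2-SVP in the gas phase, in electronic energy, between the minima at the two ends of the path.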